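Which bonds change when this chlorinated diazo ketone gives up nitrogen, and what margin belongs on the barrier of a further reaction of the class? The reactant `Cl[CH2:9][C:5]([CH:7]=[N+:4]=[N-:6])=[O:8]` has the carbonyl carbon C5 at its centre, with three neighbours: O8 by a double bond, the chloromethyl carbon C9 by a single bond and the diazo carbon C7 by a single bond. C9 bears two hydrogens and the chlorine atom. C7 bears one hydrogen and the diazo group: it is doubly bonded to N4, which has the formal positive charge, and N4 is doubly bonded to the terminal N6, which has the formal negative charge. Drawn as a whole, the reaction is `Cl[CH2:9][C:5]([CH:7]=[N+:4]=[N-:6])=[O:8]>>[N:6]#[N:4].Cl[CH2:9][CH:7]=[C:5]=[O:8]`. As drawn, from left to right, this step is a Wolff rearrangement.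

One reactant gives two products, `[N:6]#[N:4]` and `[O:8]=[C:5]=[CH:7][CH2:9]Cl`. Two bonds break. C7-N4 is the double bond that ties the diazo group to the carbon chain, and C9-C5 is the single bond between the chloromethyl carbon and the carbonyl carbon. One new bond forms, C9-C7, and the chloromethyl group now stands on the diazo carbon that has lost its nitrogen. C5-C7 rises to a double bond. N4-N6 rises to a triple bond, and the nitrogen molecule carries no formal charges. No hydrogen changes its place, and the chlorine atom stays on C9. In the organic product the chain still has three carbons, with C7 in the middle position that C5 held in the reactant. C7 now bears the chloromethyl group and its hydrogen, and C5, now at the end of the chain, bears only its double bonds to C7 and O8.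

Both barriers count from the reactant at its lowest located minimum, at B3LYP-D3(BJ)/def2-SVP in the gas phase, with geometries and harmonic frequencies of that level; in this class one molecule passes through the saddle point. Added here is the change in zero-point energy, the energy that a molecule's vibrations keep even at absolute zero. The barrier goes from 49.0 kcal/mol in electronic energy to 45.2 kcal/mol with zero-point energy: by -3.8 kcal/mol. Over 104 counted reactions of the class: a median of -3.6 kcal/mol, -3.9 kcal/mol to -3.3 kcal/mol for four in five. A margin of 0.3 kcal/mol around the electronic barrier less 3.6 kcal/mol took in at least four in five of these reactions: keep it for a further reaction. For this reaction the median correction gives 45.4 kcal/mol, the computed barrier 45.2 kcal/mol: a gap of 0.2 kcal/mol, inside the margin. B3LYP-D3(BJ)/def2-SVP puts this step's electronic barrier too high: on the same geometries ωB97M-V/def2-TZVP gives 38.0 kcal/mol.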